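Let us look at `COc1ccccc1[C:5](=[O:4])[CH2:1][B:8](C)C>>COc1ccccc1[C:5]([O:4][B:8](C)C)=[CH2:1]` and ask what sits around the reacting atoms. C5 carries the carbonyl oxygen O4 and an aryl ring, and that ring has a methoxy group ortho to C5. C1 is a methylene between C5 and the boron B8. B8 carries two methyl groups, so it is three-coordinate as drawn. On the right-hand side, B8 sits on O4 and C1 is a terminal methylene. B8-O4 forms and B8-C1 breaks. C1-C5 rises to a double bond, and C5-O4 drops to a single bond.

The step drawn here, read from left to right, is a 1,3-shift of boron from carbon to oxygen in an alpha-boryl ketone.

The forecaster reasoned from the structures alone that the empty orbital on B8 should take up a lone pair of O4 while B8-C1 is still intact. The forecaster pictured B8 bridging C1 and O4 in one concerted move. It expected bonding to boron to stay continuous along the way, and it expected no charge to build up at C1. On the energy of the whole step, the forecaster judged that a bond from boron to oxygen should be much stronger than the bond from boron to carbon. It thought the new carbon-carbon double bond should cost something, but it expected that cost to stay under the gain on boron. The forecaster concluded that the step should run downhill.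

Now we need a convention for the height of the climb. Energies are given in electronic energy at ωB97M-V/def2-TZVP//B3LYP-D3(BJ)/def2-SVP in the gas phase, unless something else is named, and a barrier is counted from the reactant at its lowest located minimum. The calculation finds a barrier of 12.0 kcal/mol in electronic energy above the reactant at its lowest located minimum at ωB97M-V/def2-TZVP//B3LYP-D3(BJ)/def2-SVP in the gas phase. The blind forecast of 12.0 kcal/mol for the barrier in electronic energy above the reactant at its lowest located minimum at ωB97M-V/def2-TZVP//B3LYP-D3(BJ)/def2-SVP in the gas phase came out exactly right, which counts as a hit.

Next we keep the structures and change the method. On the geometries optimised at B3LYP-D3(BJ)/def2-SVP, the saddle point's and those of the minima on both sides, the barrier in electronic energy above the reactant at its lowest located minimum in the gas phase comes to 13.0 kcal/mol at B3LYP-D3(BJ)/def2-SVP, 12.9 kcal/mol at B3LYP-D3(BJ)/6-31G(d), 12.9 kcal/mol at M06-2X/6-311+G(d,p) and 12.0 kcal/mol at ωB97M-V/def2-TZVP. We can also set two of these against the level of the geometry. First, going from B3LYP-D3(BJ)/def2-SVP to B3LYP-D3(BJ)/6-31G(d)//B3LYP-D3(BJ)/def2-SVP, in electronic energy in the gas phase, moves the barrier, counted from the reactant at its lowest located minimum, by 0.1 kcal/mol, which counts as about the same. Next, going from B3LYP-D3(BJ)/def2-SVP to M06-2X/6-311+G(d,p)//B3LYP-D3(BJ)/def2-SVP, in electronic energy in the gas phase, moves the barrier, counted from the reactant at its lowest located minimum, by 0.1 kcal/mol, which counts as about the same.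

Where does the step lead? The path ends with a reaction energy of -17.5 kcal/mol in electronic energy between the minima at the two ends of the path at ωB97M-V/def2-TZVP//B3LYP-D3(BJ)/def2-SVP in the gas phase. The same path has a reaction energy of -17.9 kcal/mol in electronic energy between the minima at the two ends of the path at B3LYP-D3(BJ)/def2-SVP in the gas phase. One further number is a reaction energy of -11.6 kcal/mol in electronic energy between the separate, relaxed molecules of the two sides at ωB97M-V/def2-TZVP//B3LYP-D3(BJ)/def2-SVP in the gas phase. The blind forecast of -18.0 kcal/mol for the reaction energy in electronic energy between the separate, relaxed molecules of the two sides at ωB97M-V/def2-TZVP//B3LYP-D3(BJ)/def2-SVP in the gas phase came out 6.4 kcal/mol too low.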